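`C/[N+:2]([CH2-:7])=[CH:5]/[C:6](C)=[O:4].c1coc([C:1]#[CH:8])n1`

What does replacing the acetyl group on C5 by a vinyl group do to the barrier of this ring closure, and what differs at the transition state?

The acetyl member is drawn as `C/[N+:2]([CH2-:7])=[CH:5]/[C:6](C)=[O:4].c1coc([C:1]#[CH:8])n1>>C[N:2]1[CH2:7][C:1](c2ncco2)=[CH:8][C@@H:5]1[C:6](C)=[O:4]`, and the vinyl member as `C=C/[CH:5]=[N+:2](/C)[CH2-:7].c1coc([C:1]#[CH:8])n1>>C=C[C@H:5]1[N:2](C)[CH2:7][C:1](c2ncco2)=[CH:8]1`. C5 bears the acetyl group in the one and the vinyl group in the other. In the acetyl member, C5 is joined to the carbonyl carbon C6. C7 is a methylene end in both, N2 carries a methyl group in both, and the alkyne `[CH:8]#[C:1]c1ncco1` is the same in both, with its oxazole ring on C1. Two bonds form, C5-C8 and C7-C1, so a ring closes. The product ring has five atoms: N2, C5, C8, C1 and C7. The changed group sits directly on an atom that gains a bond.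

The forecaster reasoned that the filled frontier orbital of the dipole would donate into the empty orbital of the alkyne. It reasoned that anything delocalizing the negative charge should raise the barrier. An acetyl group on C5 should pull electron density onto oxygen and should leave the dipole less nucleophilic. A vinyl group should extend the conjugation without draining charge in that way, and it should keep the terminus more nucleophilic. The forecaster concluded that the vinyl member would reach its transition state more easily than the acetyl member, and it guessed a size for that gap.

Unless something else is named, an energy here is an electronic energy at ωB97M-V/def2-TZVP on geometries from B3LYP-D3(BJ)/def2-SVP in the gas phase and a barrier is counted from the separated molecules. On the direction of the effect in the calculation, the blind forecast that the vinyl member would have the lower barrier holds: the barrier in electronic energy above the separated molecules at ωB97M-V/def2-TZVP//B3LYP-D3(BJ)/def2-SVP in the gas phase for the acetyl member, 3.5 kcal/mol, is higher than that for the vinyl member, -2.3 kcal/mol. The blind forecast of 2.5 kcal/mol for the gap by which the vinyl member would lie below the other, both barriers taken in electronic energy above the separated molecules at ωB97M-V/def2-TZVP//B3LYP-D3(BJ)/def2-SVP in the gas phase, came out 3.3 kcal/mol too small. As one figure from the calculation, the barrier in electronic energy above the separated molecules at ωB97M-V/def2-TZVP//B3LYP-D3(BJ)/def2-SVP in the gas phase of the vinyl member lies 5.8 kcal/mol below that of the acetyl member.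

Now the transition states. By bond order is meant the Wiberg bond order in the IAO basis, by charge the IAO charge, at B3LYP-D3(BJ)/def2-SVP. The varied group stands on C5. The next bond to ask about is C5-C8, then C7-C1. C5-C8 and C7-C1 are about equally far along at the transition state of the acetyl member. Across the pair, the synchronicity at the transition state of the acetyl member, 0.94, is larger than that at the transition state of the vinyl member, 0.87. The two members are about the same in the mean share of their change in bond order that the two forming bonds have made, the charge on C8 and the charge on C1, all at the transition state. The transition state is early in both members.

Beyond the saddle point, with the ring closed, the reaction energy in electronic energy between the separate, relaxed molecules of the two sides at ωB97M-V/def2-TZVP//B3LYP-D3(BJ)/def2-SVP in the gas phase for the acetyl member, -77.4 kcal/mol, is higher than that for the vinyl member, -88.5 kcal/mol.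

Back at the saddle point, on C5, the atom that bears the group, the charge on C5 at the transition state of the vinyl member, -0.12 e, is more positive than that at the transition state of the acetyl member, -0.18 e. At the methylene end, the charge on C7 at the transition state of the vinyl member, -0.26 e, is more negative than that at the transition state of the acetyl member, -0.20 e.

Does the charge on C7 at the transition state go along with the barrier in this pair? In this pair the lower barrier in electronic energy above the separated molecules at ωB97M-V/def2-TZVP//B3LYP-D3(BJ)/def2-SVP in the gas phase goes with the more negative charge on C7 at the transition state.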